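`F[C:1]([CH:7]=[CH2:4])=[CH2:5].N#Cc1cccc([CH:6]=[O:2])c1`

Today we change one thing only: the group on C6. Four groups are tried there: 3-cyanophenyl, 2-chlorophenyl, acetoxymethyl and difluoromethyl. Everything else stays as it is, and you are going to follow what that one change does, one quantity at a time.

Start with one member drawn out in full, atom labels included: `F[C:1]([CH:7]=[CH2:4])=[CH2:5].N#Cc1cccc([CH:6]=[O:2])c1>>N#Cc1cccc([C@H:6]2[CH2:4][CH:7]=[C:1](F)[CH2:5][O:2]2)c1`. What do you see on the left? One partner is the diene `F[C:1]([CH:7]=[CH2:4])=[CH2:5]`, and it is the same molecule in all four members. Walk along its chain of four carbons: C5, C1, C7, C4. The fluorine sits on C1, one of the two inner carbons, and C4 and C5 are the two ends. The other partner is an aldehyde, with C6 as its carbon and O2 as its oxygen.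

Which bonds have to form? Two of them, C4-C6 and C5-O2. Each end of the diene finds its own atom of the aldehyde: C4 goes to the carbon, C5 goes to the oxygen. Now read the right-hand side of the drawing. C6-O2 drops to a single bond. C4-C7 drops to a single bond, and so does C1-C5. C7-C1 rises to a double bond, and the fluorine stays on C1. The product holds a ring of six atoms: C6, C4, C7, C1, C5 and O2. Nothing breaks outright in this drawing; the new ring comes from two new bonds and a shift of the double bonds. At the transition state of every member, the reacting atoms form a ring of six atoms as well.

Where does the variation sit relative to all this? Right on C6, the aldehyde carbon that receives C4. Look at the four aldehydes and you can sort them into two pairs by the atom attached to C6. In `N#Cc1cccc([CH:6]=[O:2])c1` and `[O:2]=[CH:6]c1ccccc1Cl`, that atom is a carbon of a benzene ring. The two differ in the ring's other substituent. The chlorine stands on the ring carbon right beside the one that bears C6, and the cyano group stands one ring position beyond that neighbouring place. In `CC(=O)OC[CH:6]=[O:2]` and `[O:2]=[CH:6]C(F)F`, the atom on C6 is a carbon with four single bonds. In the first of these it is a methylene carrying the oxygen of an ester group, and in the second it carries two fluorines and one hydrogen.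

So far you have only drawings. Keep the two pairs in mind and put the questions. How high is the barrier for each member? And which other quantity changes along with it from member to member?

Before any energy, the ground rules: unless the sentence names something else, read every energy as electronic energy at ωB97M-V/def2-TZVP on geometries from B3LYP-D3(BJ)/def2-SVP in the gas phase and every barrier as measured from the separated molecules. The members are compared by their exo transition states, and the endo ones are left out. Take the two phenyl members: the barrier in electronic energy above the separated molecules at ωB97M-V/def2-TZVP//B3LYP-D3(BJ)/def2-SVP in the gas phase for the 3-cyanophenyl member, 29.7 kcal/mol, and that for the 2-chlorophenyl member, 28.8 kcal/mol, are about the same. Now the other pair: the barrier in electronic energy above the separated molecules at ωB97M-V/def2-TZVP//B3LYP-D3(BJ)/def2-SVP in the gas phase for the acetoxymethyl member, 28.3 kcal/mol, is higher than that for the difluoromethyl member, 23.3 kcal/mol. The whole series covers a range of 6.4 kcal/mol between the lowest and the highest value of the barrier in electronic energy above the separated molecules at ωB97M-V/def2-TZVP//B3LYP-D3(BJ)/def2-SVP in the gas phase in the series.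

What changes alongside those barriers? Begin with the reaction energy, which compares the two sides of the equation you have just read. In rising order of the reaction energy in electronic energy between the separate, relaxed molecules of the two sides at ωB97M-V/def2-TZVP//B3LYP-D3(BJ)/def2-SVP in the gas phase: the difluoromethyl member, -32.2 kcal/mol; the acetoxymethyl member, -26.6 kcal/mol; the 2-chlorophenyl member, -25.1 kcal/mol; the 3-cyanophenyl member, -24.0 kcal/mol. Does the reaction energy go along with the barrier here?

Among the four members, in every pair that differs in both, the lower barrier in electronic energy above the separated molecules at ωB97M-V/def2-TZVP//B3LYP-D3(BJ)/def2-SVP in the gas phase goes with the lower reaction energy between the separate, relaxed molecules of the two sides.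

Now go to the transition state itself and put a ruler on the two forming bonds. Start with C4-C6, the bond from one end of the diene to the aldehyde carbon. In rising order of the length of C4-C6 at the transition state: the acetoxymethyl member, 2.01 Å; the difluoromethyl member, 2.06 Å; the 3-cyanophenyl member, 2.11 Å, and the 2-chlorophenyl member, 2.12 Å, about the same. Does the C4-C6 distance go along with the barrier?

Among the four members, in three of the four pairs that differ in both, the lower barrier in electronic energy above the separated molecules at ωB97M-V/def2-TZVP//B3LYP-D3(BJ)/def2-SVP in the gas phase goes with the shorter C4-C6 distance at the transition state, in the other one with the longer.

Now take C5-O2, the bond from the other end of the diene to the aldehyde oxygen. In rising order of the length of C5-O2 at the transition state: the 2-chlorophenyl member, 1.94 Å, and the 3-cyanophenyl member, 1.95 Å, about the same; the acetoxymethyl member, 2.05 Å, and the difluoromethyl member, 2.07 Å, about the same. And does this distance go along with the barrier?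

Among the four members, in every pair that differs in both, the lower barrier in electronic energy above the separated molecules at ωB97M-V/def2-TZVP//B3LYP-D3(BJ)/def2-SVP in the gas phase goes with the longer C5-O2 distance at the transition state; in one further pair the barrier differs though that distance does not.

Next, a different yardstick for the same two bonds. The bond orders are of Wiberg's kind, in the IAO basis, at B3LYP-D3(BJ)/def2-SVP. Where on the path does the saddle point lie? The transition state is central in all four members. How evenly do C4-C6 and C5-O2 change on the way there? In rising order of the synchronicity at the transition state: the acetoxymethyl member, 0.85, and the difluoromethyl member, 0.86, about the same; the 3-cyanophenyl member, 0.98, and the 2-chlorophenyl member, 0.99, about the same. Which of the two bonds has come further in the phenyl pair? At the transition state of the 2-chlorophenyl member, C4-C6 and C5-O2 are about equally far along, and C4-C6 and C5-O2 are about equally far along at the transition state of the 3-cyanophenyl member. And how far have the two new bonds come by then? In the phenyl pair, the two forming bonds have made 44% of their change in bond order on average at the transition state of the 3-cyanophenyl member, and the two forming bonds have made 44% of their change in bond order on average at the transition state of the 2-chlorophenyl member. In the other pair, the two forming bonds have made 43% of their change in bond order on average at the transition state of the acetoxymethyl member, and the two forming bonds have made 40% of their change in bond order on average at the transition state of the difluoromethyl member.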